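The forecaster could see two drawings and the list of bonds that change, and nothing else: no energy, no distance, no picture of the saddle point. The starting material is `C[c:2]1[cH:1][c:6]([OH:3])[o:8][c:7]1O`, a ring of five atoms with one oxygen, O8, in it. On either side of O8 sit the carbons C6 and C7, and each of them carries a hydroxyl group. A methyl group stands on C2, next to C7, and C1 carries a hydrogen. The product is `CC1=C[C-]=[O+]C1(O)O`. With labels on the reacting atoms the step reads `C[c:2]1[c:7](O)[o:8][c:6]([OH:3])[cH:1]1>>C[C:2]1=[CH:1][C-:6]=[O+:8][C:7]1(O)[OH:3]`. The hydroxyl oxygen O3 moves as a whole group, its hydrogen still on it. The C6-O3 bond breaks and the C7-O3 bond forms. C7 ends up with two hydroxyl groups on one saturated carbon. C6 is drawn with a negative formal charge and O8 with a positive one. The atoms C6, O8, C7 and O3 make the four-membered ring through which the group has to pass.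

From these drawings the forecaster reasoned that the ring would give up its special stabilisation as the hydroxyl group moved across. It thought the charge-separated product should lie very high in energy above the starting ring. On that ground the forecaster expected a late transition state, closer in look to the product than to the starting material. The forecaster pictured O3 bridging C6 and C7 across the single atom O8, and it reasoned that both partial bonds to O3 would have to be long. It expected the forming bond to be the slightly shorter of the two, since the transition state should be late. As for the substituents, the forecaster judged that they would help little. It thought the methyl group should be too remote to matter, and that the hydroxyl group already on C7 would make this carbon a poorer place for O3 to land. The forecaster argued that C6 could place its growing negative charge only against O8. From the loss of ring stabilisation, the cramped bridge and the charge-separated product it concluded that the barrier should be very large.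

Now to the calculation, geometry to begin with. The path runs in one stage, and the saddle point has a single imaginary frequency of 431i cm-1. In the starting ring the bond that is to break shows a C6-O3 distance of 1.34 Å at the reactant end of the path. The optimised saddle point has a C6-O3 distance of 1.78 Å at the transition state. On this breaking bond, the forecast of 2.05 Å for C6-O3 came out 0.27 Å too long. The new bond comes next: the computed structure shows a C7-O3 distance of 1.79 Å. The forecast of 1.95 Å for C7-O3 came out 0.16 Å too long. Once O3 has arrived, the path ends with a C7-O3 distance of 1.38 Å at the product end of the path.

How far have the two bonds come at that point? A word on terms: by bond order is meant the Wiberg bond order in the IAO basis, by charge the IAO charge, at B3LYP-D3(BJ)/def2-SVP. The saddle point carries C7-O3 with a bond order of 0.49 at the transition state and C6-O3 with a bond order of 0.64. Counted as progress, C7-O3 has made 48% of its change in bond order, and C6-O3 has made 42% of its change in bond order. On average the two forming and breaking bonds stand at 45% of their change in bond order. Regarding the place of the saddle point along the path, the blind forecast that the transition state would be late does not hold: the transition state is central.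

The charges on the two carbons can be followed as well. C6 starts with a charge of 0.36 e on C6 at the reactant end of the path and C7 with a charge of 0.30 e on C7. At the saddle point the calculation finds a charge of -0.05 e on C6 at the transition state and a charge of 0.55 e on C7.

That leaves the energies, and for these what follows is electronic energy at ωB97M-V/def2-TZVP on geometries from B3LYP-D3(BJ)/def2-SVP in the gas phase wherever nothing else is named, with each barrier counted from the minimum at the reactant end of the path. Between starting ring and product there is a reaction energy in electronic energy between the minima at the two ends of the path at ωB97M-V/def2-TZVP//B3LYP-D3(BJ)/def2-SVP in the gas phase that comes to 42.4 kcal/mol. The climb to the saddle point comes out as a 98.2 kcal/mol barrier in electronic energy above the minimum at the reactant end of the path at ωB97M-V/def2-TZVP//B3LYP-D3(BJ)/def2-SVP in the gas phase. For this height, the blind forecast of 68.0 kcal/mol for the barrier in electronic energy above the minimum at the reactant end of the path at ωB97M-V/def2-TZVP//B3LYP-D3(BJ)/def2-SVP in the gas phase came out 30.2 kcal/mol too low.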